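Look at the step on the board today: `C1CC([SiH2:4][CH2:1][C:5]#[N:9])C1>>C1CC([SiH2:4][N:9]=[C:5]=[CH2:1])C1`. On seeing these two structures, the forecaster pictured a cyclic transition state in which Si4, C1, C5 and N9 would all be bonded or partly bonded.

The step drawn here, read from left to right, is a 1,3 shift of silicon from carbon to nitrogen in alpha-silyl nitriles.

What can you read off the drawing yourself? In the reactant, Si4 carries C1, and C1 carries the cyano carbon C5, which is triple-bonded to N9. In the product, Si4 sits on N9, and N9, C5 and C1 form a run of two cumulated double bonds with a methylene end. So Si4-C1 breaks and Si4-N9 forms, while C5-N9 drops to a double bond and C1-C5 rises to a double bond. The four-membered carbon ring on the silicon stands unchanged on both sides.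

How high should such a climb be? The forecaster reasoned that large silicon, with its long and polarizable bonds, would tolerate this arrangement much better than carbon. It also thought that silicon would readily accept extra coordination from the nitrogen lone pair. The forecaster pictured that lone pair lying along the triple-bond axis and pointing away from silicon. Nitrogen would therefore have to lean over toward silicon, and the cyano group would have to bend. C1 should build up carbanion-like character, delocalized into the cyano group. The forecaster argued that this delocalization would hold the barrier down, but that the bent cyclic array would still carry a cost.

Where on the path should the saddle point sit? The forecaster judged the two ends to be of broadly similar stability. It reasoned that the strong silicon-nitrogen bond would be offset by cumulated double bonds somewhat less favorable than the triple bond. From this a central transition state was expected. And the lengths? Si4-C1 should be stretched beyond its normal length at the transition state, and Si4-N9 should be stretched by a similar amount relative to the product.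

Now turn to the calculation, which locates a saddle point with a single imaginary frequency of 401i cm-1. Take the bond that breaks. The reactant side offers an Si4-C1 distance of 1.92 Å at the reactant end of the path, and the saddle point has an Si4-C1 distance of 2.40 Å at the transition state. The forecast of 2.25 Å for Si4-C1 proved 0.15 Å too short, which counts as a hit.

Then take the bond that forms on the same silicon. The path finishes at an Si4-N9 distance of 1.76 Å at the product end of the path, and the saddle point has an Si4-N9 distance of 2.24 Å at the transition state. The forecast of 2.05 Å for Si4-N9 proved 0.19 Å too short.

How far has each bond come? For this question, charges are IAO charges and bond orders are Wiberg bond orders in the IAO basis, at B3LYP-D3(BJ)/def2-SVP. The saddle point shows Si4-N9 with a bond order of 0.24 at the transition state and Si4-C1 with a bond order of 0.25. Si4-N9 stands at 26% of its change in bond order, and Si4-C1 stands at 73% of its change in bond order. At the transition state, Si4-C1 is further along than Si4-N9. The two forming and breaking bonds have made 50% of their change in bond order on average at the transition state, and the calculation reports a synchronicity of 0.53 at the transition state. The blind forecast that the transition state would be central holds: the saddle point is central. Along the path the bonds change in one stage.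

What of the cyano unit? The saddle point has C1-C5 with a bond order of 1.31 at the transition state and C5-N9 with a bond order of 2.34. On silicon, compare a charge of 0.80 e on Si4 at the reactant end of the path with a charge of 0.96 e on Si4 at the transition state. On nitrogen, set a charge of -0.25 e on N9 at the reactant end of the path beside a charge of -0.35 e on N9 at the transition state.

What does all of this cost? For the energies, energies are given in electronic energy at ωB97M-V/def2-TZVP//B3LYP-D3(BJ)/def2-SVP in the gas phase and a barrier is counted from the minimum at the reactant end of the path, unless something else is named. The step itself comes with a reaction energy that comes to 9.1 kcal/mol in electronic energy between the minima at the two ends of the path at ωB97M-V/def2-TZVP//B3LYP-D3(BJ)/def2-SVP in the gas phase. At this level, the product lies further above the reactant than the forecast of broadly similar stability suggested. And the climb? With the saddle point and the minima on both sides kept as optimised at B3LYP-D3(BJ)/def2-SVP, the barrier in electronic energy above the minimum at the reactant end of the path in the gas phase comes to 53.9 kcal/mol at B3LYP-D3(BJ)/def2-SVP, 54.2 kcal/mol at B3LYP/6-31G(d), 52.6 kcal/mol at PBE0-D3(BJ)/def2-SVP, 55.8 kcal/mol at ωB97X-D/6-311+G(d,p) and 51.1 kcal/mol at ωB97M-V/def2-TZVP. The blind forecast of 36.0 kcal/mol for the barrier in electronic energy above the minimum at the reactant end of the path at ωB97M-V/def2-TZVP//B3LYP-D3(BJ)/def2-SVP in the gas phase proved 15.1 kcal/mol too low.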